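`C[Si](C)(C)C[C:1]1=[CH:5][C@H:9](C)[O:8]1`

What does one swap on C1, a (trimethylsilyl)methyl group for a cyclobutyl group, do to the barrier of this ring opening? Look at the two reactants, `C[C@H]1C=C(C[Si](C)(C)C)O1` and `C[C@@H]1C=C(C2CCC2)O1`. Each is a four-membered ring of three carbons and one oxygen, with a methyl group on one ring carbon. Their products are `C/C=C/C(=O)C[Si](C)(C)C` and `C/C=C/C(=O)C1CCC1`, open-chain ketones with a carbon-carbon double bond beside the carbonyl group.

Which bonds change? Read them off the labelled reaction of the first member, `C[Si](C)(C)C[C:1]1=[CH:5][C@H:9](C)[O:8]1>>C[Si](C)(C)C[C:1](/[CH:5]=[CH:9]/C)=[O:8]`; the second member carries the same labels. O8-C9 breaks. O8-C1 rises to a double bond, C5-C9 rises to a double bond, and C1-C5 drops to a single bond.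

Now, where does the varied group sit? It stands directly on C1, an atom at the heart of this change: two of the bonds whose order shifts end there. C1 stays joined to both O8 and C5 throughout. The one bond that breaks lies a step further off, with O8 between it and C1.

That leaves you with some open questions. Does the barrier respond to a change on C1? Does the breaking bond look any different from one member to the other? What about the charges on its two end atoms? And where does each reaction finish?

Take the barrier to begin with. Energies are given in electronic energy at ωB97M-V/def2-TZVP//B3LYP-D3(BJ)/def2-SVP in the gas phase, unless something else is named, and a barrier is counted from the reactant at its lowest located minimum. On that footing, from the (trimethylsilyl)methyl member to the cyclobutyl member the barrier in electronic energy above the reactant at its lowest located minimum at ωB97M-V/def2-TZVP//B3LYP-D3(BJ)/def2-SVP in the gas phase goes up by 1.8 kcal/mol, from 25.0 kcal/mol to 26.8 kcal/mol.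

Next, look inside the two transition states. The group is on C1, which is bonded to O8, and O8 is one end of the bond that breaks. The bond to ask about is therefore O8-C9. Bond orders are Wiberg bond orders in the IAO basis and charges are IAO charges, at B3LYP-D3(BJ)/def2-SVP. Here is the comparison for that bond and the atoms at its ends: the two members are about the same in the O8-C9 distance, the charge on O8 and the charge on C9, all at the transition state.

And the position of the saddle point along the path? The transition state is central in both members.

Where does each step end? The reaction energy in electronic energy between the separate, relaxed molecules of the two sides at ωB97M-V/def2-TZVP//B3LYP-D3(BJ)/def2-SVP in the gas phase for the cyclobutyl member, -23.7 kcal/mol, is higher than that for the (trimethylsilyl)methyl member, -24.9 kcal/mol.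

You can make the barrier comparison once more with the method that optimised the geometries. The barrier in electronic energy above the reactant at its lowest located minimum at B3LYP-D3(BJ)/def2-SVP in the gas phase for the cyclobutyl member, 24.7 kcal/mol, is higher than that for the (trimethylsilyl)methyl member, 22.3 kcal/mol.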